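The bonds to be made and changed stand in `C[C:4](C)=[C:6]=O.N[CH:5]=[O:2]>>C[C:4]1(C)[C:6](=O)[O:2][CH:5]1N`: C4-C5 forms, C6-O2 forms, C4-C6 drops to a single bond and C5-O2 drops to a single bond. In this step, as in every member of its class, a carbon-carbon bond forms, a carbon-oxygen bond forms, a carbon-carbon double bond becomes a single bond and a carbon-oxygen double bond becomes a single bond; the members are steps that start from two molecules, all from a public data set and recomputed here. In the steps of one class the same bonds change and the same ones share an atom; the members have at most 10 non-hydrogen atoms.

What is the first molecule? It is dimethylketene, `C[C:4](C)=[C:6]=O`. C6 stands between C4 and an oxygen atom, with a double bond to each. C4 bears two methyl groups and carries no hydrogen.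

What is the second molecule? It is formamide, `N[CH:5]=[O:2]`. C5 bears one hydrogen and an amino group, and it has a double bond to O2.

Which atoms does each molecule bring to the new bonds? The ketene brings the adjacent pair C4 and C6, and formamide brings the adjacent pair C5 and O2.

What is new in the product, `C[C:4]1(C)[C:6](=O)[O:2][CH:5]1N`? It has a four-membered ring, made up of three carbons and one oxygen, and the ring is a lactone. C4 now bears its two methyl groups and two ring carbons. C6 bears a carbonyl oxygen outside the ring and the ring oxygen O2. C5 bears O2, C4, the amino group and one hydrogen.

Geometries from B3LYP-D3(BJ)/def2-SVP; on them electronic energies in the gas phase, barriers from the separated molecules.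

The barrier of this step: 20.9 kcal/mol at B3LYP-D3(BJ)/def2-SVP; 25.0 kcal/mol at ωB97M-V/def2-TZVP; the move, +4.1 kcal/mol. Of its class 193 steps are computed alike: for them that move has a median of +1.0 kcal/mol, and eight of ten lie between -0.5 kcal/mol and +3.1 kcal/mol: this step lies over the upper end of that span.

Between B3LYP-D3(BJ)/def2-SVP and ωB97M-V/def2-TZVP the class moves by +1.0 kcal/mol in the median, less than the scatter around it: what counts on a next step of this class computed alike is the allowance, 2.1 kcal/mol around the barrier at B3LYP-D3(BJ)/def2-SVP with the median added: it held in eight of ten or more of these steps. With nothing added this step's barriers at B3LYP-D3(BJ)/def2-SVP and at ωB97M-V/def2-TZVP lie 4.1 kcal/mol apart; the class's median added gives a sum of 21.9 kcal/mol, 3.1 kcal/mol away: outside the allowance. The 193 steps counted include this step.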